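For the reaction `CC(=O)[C:7]#[N+:2][O-:8].CC[C:5](C)=[CH2:3]>>CC[C@:5]1(C)[C:7](C(C)=O)=[N:2][O:8][CH2:3]1`, which bonds are made and changed, and how high is the barrier of the step?

Two bonds have to be made, C7-C5 and O8-C3, and no bond is severed outright. C7-N2, a triple bond in `CC(=O)[C:7]#[N+:2][O-:8]`, drops to a double bond, and C5-C3, a double bond in `C=C(C)CC`, drops to a single bond. N2-O8 is drawn as a single bond on both sides of the arrow.

Take the partners atom by atom. `CC(=O)[C:7]#[N+:2][O-:8]` is a nitrile oxide with an acetyl group on C7. N2 carries a formal positive charge and O8 a formal negative charge, and C7, N2 and O8 make a chain of three atoms with two open ends. `CC[C:5](C)=[CH2:3]` is an alkene with two different ends: C3 is a methylene end with two hydrogens, and C5 bears a methyl group and an ethyl group.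

Each end of the chain takes one end of the alkene. The pairing as drawn puts C7 on C5 and O8 on C3, so the oxygen is bound to the methylene carbon and the carbon with the acetyl group is bound to the carbon with the two alkyl groups. The product `CC[C@@:5]1(C)[CH2:3][O:8][N:2]=[C:7]1C(C)=O` is an isoxazoline, a five-membered ring running C5, C7, N2, O8, C3 and back to C5. In this ring C7 and N2 share the double bond, O8 stands between N2 and C3, and the acetyl group stays on C7, outside the ring. C5 now holds four different substituents, the methyl group, the ethyl group, C3 and C7, and is drawn as one enantiomer. The product carries no formal charges.

At the saddle point the reacting atoms form a ring of five atoms.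

Each number in a solvent rests on single points at the gas-phase geometries, in electronic energy at B3LYP-D3(BJ)/def2-SVP, and is set against the gas phase; the barrier is counted from the complex of the two partners; up to 0.5 kcal/mol counts as about the same.

In the calculation this addition has a barrier of 15.5 kcal/mol in the gas phase.

In acetonitrile the conductor-like model raises the barrier by 0.4 kcal/mol and SMD raises it by 0.6 kcal/mol: the first counts as about the same as in the gas phase.

In toluene the conductor-like model raises the barrier by 0.2 kcal/mol and SMD raises it by 0.6 kcal/mol: the first counts as about the same as in the gas phase.

Acetonitrile and toluene leave the barrier about where the other does, 0.2 kcal/mol apart, both in the conductor-like model.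

Charges are IAO charges.

The labelled atoms are C7, N2 and O8 of `CC(=O)[C:7]#[N+:2][O-:8]` and C5 and C3 of `[CH2:3]=[C:5](C)CC`, and at them C7-C5 and O8-C3 form, C7-N2 drops to a double bond and C5-C3 drops to a single bond.

At the transition state the labelled atoms bear 0.27 e less charge, signs aside, than at the reactant end of the path.

Of every 100 steps computed alike whose labelled atoms bear over 0.10 e less charge, signs aside, at the transition state, acetonitrile in the conductor-like model lowers the barrier in 31, leaves it about the same in 37 and raises it in 32: this step is one of the 37 with about the same barrier; in SMD acetonitrile raises this step's barrier.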